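The forecaster could see the structures, the bonds that change, the level of theory and the medium, and it could see no number of the calculation. The structures are these: `C[C:1](=[O:8])[C@@H:5](CC#N)[Si:7](C)(C)C>>C/[C:1]([O:8][Si:7](C)(C)C)=[CH:5]/CC#N`. The step drawn here, read from left to right, is a 1,3-shift of a silyl group from carbon to oxygen. In the drawing, Si7-O8 forms, Si7-C5 breaks, C5-C1 rises to a double bond and C1-O8 drops to a single bond. C5 carries the cyanomethyl group, C1 carries a methyl group, and Si7 bears three methyl groups.

How hard is this step? The drawing alone gives no figure for that, so a forecast has to start from the arrangement of the atoms. The forecaster pictured silicon bound to both C5 and O8 in a cyclic arrangement of C1, C5, O8 and Si7. The forecaster reasoned, mistakenly, that oxygen would have to approach silicon along the axis opposite the breaking bond, and that this approach would cost energy in the ring; in so small a ring, oxygen approaches from the front side, next to the breaking bond. The forecaster judged the cyanomethyl group and the methyl on C1 to have small effects on the barrier. It expected a barrier that heating could overcome.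

What should the saddle point look like? The forecaster expected both bonds to silicon to be elongated there. Si7-C5 should be stretched beyond its normal length, and Si7-O8 should stay longer than in the product. The forecaster reasoned that bond making and bond breaking would be roughly balanced, and that the transition state would therefore be central.

Each of these claims needs its number, and the height of the climb comes first. Energies are given in electronic energy at ωB97M-V/def2-TZVP//B3LYP-D3(BJ)/def2-SVP in the gas phase, unless something else is named, and a barrier is counted from the reactant at its lowest located minimum. For this step the calculation gives a barrier in electronic energy above the reactant at its lowest located minimum at ωB97M-V/def2-TZVP//B3LYP-D3(BJ)/def2-SVP in the gas phase that comes to 35.1 kcal/mol. The blind forecast of 31.0 kcal/mol for the barrier in electronic energy above the reactant at its lowest located minimum at ωB97M-V/def2-TZVP//B3LYP-D3(BJ)/def2-SVP in the gas phase came out 4.1 kcal/mol too low. How do the two sides of the step compare? The computed answer is a reaction energy in electronic energy between the separate, relaxed molecules of the two sides at ωB97M-V/def2-TZVP//B3LYP-D3(BJ)/def2-SVP in the gas phase that comes to -12.3 kcal/mol.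

Does a single saddle point connect the two ends? The transition state carries a single imaginary frequency of 396i cm-1, and the path runs in one stage. Which motion makes up that mode? Of the stretching of the two forming and breaking bonds in the imaginary mode, Si7-C5 makes up 71%.

Now the lengths, bond by bond. The carbon side comes next: the optimised structure has Si7-C5 at 1.93 Å at the reactant end of the path and Si7-C5 at 2.36 Å at the transition state. The forecast of 2.25 Å for Si7-C5 came out 0.11 Å too short, which counts as a hit. For the bond to oxygen, the saddle point has Si7-O8 at 1.98 Å; the forecast of 1.95 Å for Si7-O8 came out 0.03 Å too short, which counts as a hit. At the other end of the path comes Si7-O8 at 1.70 Å at the product end of the path.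

Lengths leave open how much of each bond remains at the saddle point. For what comes next, charges are IAO charges and bond orders are Wiberg bond orders in the IAO basis, at B3LYP-D3(BJ)/def2-SVP. Around silicon, the transition state has Si7-C5 with a bond order of 0.35 at the transition state and Si7-O8 with a bond order of 0.41. Around C1, the same structure has C5-C1 with a bond order of 1.29 and C1-O8 with a bond order of 1.41.

Where does the charge sit? The calculation places 1.11 e on Si7 at the reactant end of the path and 1.18 e on Si7 at the transition state. Beside these stand -0.41 e on C5 at the reactant end of the path and -0.39 e on C5 at the transition state. The oxygen has -0.42 e on O8 at the reactant end of the path and -0.48 e on O8 at the transition state.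

How far has each bond come? Si7-C5 stands at 57% of its change in bond order, and Si7-O8 stands at 54% of its change in bond order. On average the two forming and breaking bonds stand at 55% of their change in bond order, with a synchronicity of 0.98 at the transition state. Si7-C5 and Si7-O8 are about equally far along at the transition state. As for the position of the saddle point on the path, the blind forecast that the transition state would be central holds: the saddle point is central.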